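The step is best read from its structures: `CS(=O)(=O)[N:7]=[N+:1]=[N-:8].FC[C:3]#[CH:9]>>CS(=O)(=O)[n:7]1[n:1][n:8][cH:9][c:3]1CF`. On the left stands a chain of three nitrogen atoms, N7, N1 and N8, with a formal plus charge drawn on N1 and a formal minus charge drawn on N8. The terminal atom N7 carries a sulfonyl group, and that sulfur also bears a methyl group, while N8 carries no substituent. The second molecule holds a triple bond between C3 and C9; C3 carries the fluoromethyl group and C9 carries a hydrogen. As drawn, from left to right, this step is a 1,3-dipolar cycloaddition of an azide to an alkyne. Two bonds form, N7-C3 and N8-C9, and the product as drawn contains a five-membered ring of N7, N1, N8, C9 and C3. In that ring the carbon with the fluoromethyl group is bonded to the nitrogen with the sulfonyl group.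

The saddle point and the minima on both sides were optimised at B3LYP-D3(BJ)/def2-SVP, and every other level discussed here is a single point on those geometries. Two questions are open. How high is the barrier, and what energy separates the two sides? How far do these numbers differ from level to level? Here the level is B3LYP-D3(BJ)/def2-SVP in the gas phase, energies are told in electronic energy and a barrier is measured from the separated molecules, save where something else is named. For this step the calculation arrives at a 9.7 kcal/mol barrier above the separated molecules, in electronic energy at B3LYP-D3(BJ)/def2-SVP in the gas phase. Beside it stands a reaction energy that comes to -70.4 kcal/mol between the separate, relaxed molecules of the two sides, in electronic energy at B3LYP-D3(BJ)/def2-SVP in the gas phase.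

What do the numbers come to when only the basis set is exchanged? On those geometries the exchange yields an 8.7 kcal/mol barrier above the separated molecules, in electronic energy at B3LYP-D3(BJ)/6-31G(d)//B3LYP-D3(BJ)/def2-SVP in the gas phase. The two sides of the step are given by a reaction energy that comes to -71.0 kcal/mol between the separate, relaxed molecules of the two sides, in electronic energy at B3LYP-D3(BJ)/6-31G(d)//B3LYP-D3(BJ)/def2-SVP in the gas phase.

The next level keeps that basis set and carries no dispersion term in its name. Here the saddle point is assigned a 15.3 kcal/mol barrier above the separated molecules, in electronic energy at B3LYP/6-31G(d)//B3LYP-D3(BJ)/def2-SVP in the gas phase. In electronic energy in the gas phase, the change from B3LYP-D3(BJ)/def2-SVP to B3LYP/6-31G(d)//B3LYP-D3(BJ)/def2-SVP raises the barrier, counted from the separated molecules, by 5.6 kcal/mol. The companion number is a reaction energy that comes to -64.0 kcal/mol between the separate, relaxed molecules of the two sides, in electronic energy at B3LYP/6-31G(d)//B3LYP-D3(BJ)/def2-SVP in the gas phase.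

Two levels remain, which share one basis set and differ in functional. What does each of them give? The first assigns the step a 20.4 kcal/mol barrier above the separated molecules, in electronic energy at M06-2X/def2-TZVP//B3LYP-D3(BJ)/def2-SVP in the gas phase. In electronic energy in the gas phase, the change from B3LYP-D3(BJ)/def2-SVP to M06-2X/def2-TZVP//B3LYP-D3(BJ)/def2-SVP raises the barrier, counted from the separated molecules, by 10.7 kcal/mol. For the two sides it yields a reaction energy that comes to -63.5 kcal/mol between the separate, relaxed molecules of the two sides, in electronic energy at M06-2X/def2-TZVP//B3LYP-D3(BJ)/def2-SVP in the gas phase. The second assigns the step a 17.9 kcal/mol barrier above the separated molecules, in electronic energy at ωB97M-V/def2-TZVP//B3LYP-D3(BJ)/def2-SVP in the gas phase. For the two sides it yields a reaction energy that comes to -66.9 kcal/mol between the separate, relaxed molecules of the two sides, in electronic energy at ωB97M-V/def2-TZVP//B3LYP-D3(BJ)/def2-SVP in the gas phase. In electronic energy in the gas phase, the change from B3LYP-D3(BJ)/def2-SVP to ωB97M-V/def2-TZVP//B3LYP-D3(BJ)/def2-SVP raises the barrier, counted from the separated molecules, by 8.2 kcal/mol.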